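`CN(C)[C:1]([O:6][C@H:8](C#N)[CH:3]=[CH2:7])=[CH2:2]`

Notes to self, one rearrangement step. The bonds change within six atoms, and going round they are C1, C2, C7, C3, C8, O6. In the reactant `CN(C)[C:1]([O:6][C@H:8](C#N)[CH:3]=[CH2:7])=[CH2:2]` this is an open chain. O6 links C1 to C8. C1 carries the dimethylamino group and a terminal methylene, C2. C8 carries the cyano group and the vinyl unit C3-C7.

Reading across to the product `CN(C)[C:1](=[O:6])[CH2:2][CH2:7]/[CH:3]=[CH:8]/C#N`: C2-C7 forms and O6-C8 breaks. C1-O6 rises to a double bond, which gives the amide carbonyl. C8-C3 rises to a double bond next to the cyano group. C2-C1 drops to a single bond, and C3-C7 drops to a single bond. One bond forms, one breaks, four change order.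

At the saddle point the reacting atoms form a ring of six atoms, and its shape is a boat. The saddle point and the minima on both sides of it were optimised at B3LYP-D3(BJ)/def2-SVP in the gas phase. The other levels are single points on those same structures.

Open questions for later. How high is the barrier at the level of the geometries? What does each of the other levels give for this same saddle point? What do they give for the reaction energy? By how much does each one differ from the starting level, and in which direction?

Convention before any energy: barriers are counted from the reactant at its lowest located minimum; unless something else is named they are given in electronic energy, in the gas phase, at B3LYP-D3(BJ)/def2-SVP.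

Barriers, taking the levels one after another: on the geometries optimised at B3LYP-D3(BJ)/def2-SVP, the saddle point's and those of the minima on both sides, the barrier in electronic energy above the reactant at its lowest located minimum in the gas phase comes to 16.0 kcal/mol at B3LYP-D3(BJ)/def2-SVP, 18.6 kcal/mol at PBE0-D3(BJ)/def2-TZVP and 22.7 kcal/mol at ωB97X-D/def2-TZVP.

Reaction energies get their own paragraph. The level of the geometries yields a reaction energy of -42.7 kcal/mol in electronic energy between the separate, relaxed molecules of the two sides at B3LYP-D3(BJ)/def2-SVP in the gas phase. Next in line stands a reaction energy of -42.9 kcal/mol in electronic energy between the separate, relaxed molecules of the two sides at PBE0-D3(BJ)/def2-TZVP//B3LYP-D3(BJ)/def2-SVP in the gas phase. The third entry is a reaction energy of -43.0 kcal/mol in electronic energy between the separate, relaxed molecules of the two sides at ωB97X-D/def2-TZVP//B3LYP-D3(BJ)/def2-SVP in the gas phase.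

Now the shifts in the barrier, same order of levels. For the first single point, in electronic energy in the gas phase, the change from B3LYP-D3(BJ)/def2-SVP to PBE0-D3(BJ)/def2-TZVP//B3LYP-D3(BJ)/def2-SVP raises the barrier, counted from the reactant at its lowest located minimum, by 2.6 kcal/mol. For the second, in electronic energy in the gas phase, the change from B3LYP-D3(BJ)/def2-SVP to ωB97X-D/def2-TZVP//B3LYP-D3(BJ)/def2-SVP raises the barrier, counted from the reactant at its lowest located minimum, by 6.7 kcal/mol.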